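The bonds that have to be made in `[CH:6]#[N+:8][S-:9].C/[CH:3]=[N:1]/C>>C[C@@H:3]1[S:9][N:8]=[CH:6][N:1]1C` are C6-N1, between the nitrile carbon and the imine nitrogen, and S9-C3, between the sulfur and the imine carbon; none is lost outright, while the triple bond C6-N8 drops to a double bond and N1-C3 drops to a single bond. The step drawn here, read from left to right, is a 1,3-dipolar cycloaddition of a nitrile sulfide to an imine. The reactant side holds two separate molecules. The nitrile sulfide `[CH:6]#[N+:8][S-:9]` carries a formal positive charge on N8 and a formal negative charge on S9, and its carbon, C6, bears one hydrogen. The imine `C/[CH:3]=[N:1]/C` is drawn as the E isomer, with a methyl group and a hydrogen on C3 and a methyl group on N1. The product side holds one neutral molecule, `C[C@@H:3]1[S:9][N:8]=[CH:6][N:1]1C`, built around a five-membered ring. The formal charges of N8 and S9 are gone from this side, and C3 is now a stereocentre, drawn with one configuration. Energies, geometries and harmonic frequencies alike come from B3LYP-D3(BJ)/def2-SVP, gas phase; throughout this class two molecules become one; both reaction energies are taken between the separate, relaxed molecules of the two sides, the reactant side's energy being taken off the product side's; each species counts as an ideal gas at 1 atm, 298.15 K. This step's reaction energy: -44.4 kcal/mol in electronic energy, -28.3 kcal/mol in free energy; the correction is +16.1 kcal/mol. +12.5 kcal/mol is the entropy term by itself: two freely moving molecules have become one, which trades translation and rotation for vibration; the rest of the correction, +3.6 kcal/mol, is zero-point energy and thermal enthalpy. Across all classes, over 22,021 computed steps in which two molecules become one (none larger than 28 non-hydrogen atoms), the middle one of the corrections is +18.1 kcal/mol; four in five stay between +16.1 kcal/mol and +19.7 kcal/mol; for a step whose class is not counted, that gives: electronic reaction energy plus 18.1 kcal/mol, margin 2.0 kcal/mol. That margin comes from the classes counted, most of them cycloadditions, and does not hold for every class: many steps that join two molecules add only about 15 kcal/mol. Set apart as this class, 69 counted steps show a median correction of +17.5 kcal/mol, with +15.9 kcal/mol to +18.8 kcal/mol for four in five; this step lies inside that range. The reaction energy in free energy of a further step of this class is estimated by its electronic reaction energy plus 17.5 kcal/mol, the margin being 1.6 kcal/mol, as far as that range reaches from the median; the margins told here describe the correction's spread, not the reaction energy's accuracy. For this step the count of molecules alone leads to -26.3 kcal/mol, the calculation to -28.3 kcal/mol: a gap of 2.0 kcal/mol, inside the count's margin of 2.0 kcal/mol. By the class's median, -44.4 kcal/mol plus 17.5 kcal/mol, the estimate for this step is -26.9 kcal/mol: a gap of 1.4 kcal/mol to the computed -28.3 kcal/mol, inside the class's margin of 1.6 kcal/mol; the nearer estimate is the class's.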